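`COC(=O)[N-:6]/[N+:1](C)=[N:5]/C.C1C[CH:8]=[CH:9]O1`

Which bonds must you make and break among N6, N1, N5, C8 and C9? Read them off the reaction as drawn: `COC(=O)[N-:6]/[N+:1](C)=[N:5]/C.C1C[CH:8]=[CH:9]O1>>COC(=O)[N:6]1[N:1](C)[N:5](C)[C@H:9]2OCC[C@@H:8]12`. The step drawn here, read from left to right, is a 1,3-dipolar cycloaddition of an azimine to an alkene.

Start on the left. What do you have there? One molecule is an open chain of three nitrogens, N6, N1 and N5, with a formal minus charge on N6 and a formal plus charge on N1. N6 carries a methoxycarbonyl group, N1 a methyl group and N5 another methyl group. Its partner is a five-membered ring of four carbons and one oxygen, with its one double bond between C8 and C9. C9 bears the ring oxygen and one hydrogen; C8 bears a ring methylene and one hydrogen.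

What is new on the right? N5-C9 forms, and N6-C8 forms. What is gone? The two double bonds: N5-N1 drops to a single bond, and C9-C8 drops to a single bond. The product is neutral as drawn, with no formal charge on N6 or N1. It holds two five-membered rings that share C8 and C9: one has the atoms N6, N1, N5, C9 and C8, and the other holds the ring oxygen. C8 and C9 are stereocentres in the product, each drawn with a defined configuration.

A reaction energy is the difference between the separate, relaxed molecules of the two sides; all energies are electronic energies in the gas phase; the geometries come from B3LYP-D3(BJ)/def2-SVP and stay the same at both levels. This step's reaction energy reads -49.0 kcal/mol at B3LYP-D3(BJ)/def2-SVP and -38.2 kcal/mol at B3LYP-D3(BJ)/def2-TZVP; that is a shift of +10.8 kcal/mol. Over 232 counted steps of this class, the median shift is +10.0 kcal/mol and eight of ten fall between +8.5 kcal/mol and +11.5 kcal/mol; this step is among those counted and lies inside that span. On a further step of the class, the reaction energy at B3LYP-D3(BJ)/def2-TZVP is estimated as the one at B3LYP-D3(BJ)/def2-SVP plus 10.0 kcal/mol, with a margin of 1.5 kcal/mol (how far that span reaches from its median); the margin tells how well the one level can stand in for the other in this class, not how accurate either is. Worked on this step, -49.0 kcal/mol plus 10.0 kcal/mol makes -39.0 kcal/mol, against -38.2 kcal/mol at B3LYP-D3(BJ)/def2-TZVP, 0.8 kcal/mol away, inside the margin. On the same geometries the more reliable ωB97M-V/def2-TZVP gives this step a reaction energy of -50.0 kcal/mol.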